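`F[B-:8](F)([CH2:5][CH:4]=[CH2:2])[N+:9](Cc1ccc(Cl)cc1)=[CH2:6]`

The ring in which the bonds change holds six atoms, C2, C4, C5, B8, N9 and C6, and the step that runs through it is drawn as `F[B-:8](F)([CH2:5][CH:4]=[CH2:2])[N+:9](Cc1ccc(Cl)cc1)=[CH2:6]>>F[B:8](F)[N:9](Cc1ccc(Cl)cc1)[CH2:6][CH2:2][CH:4]=[CH2:5]`. The step drawn here, read from left to right, is a transfer of the allyl group from boron to the imine carbon within the adduct of an allylborane with an imine, over a ring of six, giving an aminoborane.

What can be read off the drawing? In the reactant, B8 carries two fluorines, the allyl chain through C5, and N9. N9 carries a chlorobenzyl group and a double bond to the methylene carbon C6, and the formal charges stand as minus on B8 and plus on N9. The product has no formal charges. C2-C6 forms and C5-B8 breaks. In the chain, C2-C4 drops to a single bond and C4-C5 rises to a double bond, while N9-C6 drops to a single bond. Nothing other than the ring's atoms takes part in the drawn change, so four questions stay open. What shape does the ring take at the saddle point? How far apart are the reacting atoms there? Do the forming and breaking bonds change in concert? And what does the passage cost?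

On shape, the calculation finds a boat: the six atoms lie roughly as in the boat form of cyclohexane, not as in its chair form. The optimised saddle point has 2.12 Å for C2-C6 and 1.89 Å for C5-B8 at the transition state. These distances need their reference points, and the ends of the path supply C5-B8 measuring 1.63 Å at the reactant end of the path and C2-C6 measuring 1.54 Å at the product end of the path.

Distances alone leave the progress of each bond open. The charges are IAO charges and the bond orders are of Wiberg's kind, in the IAO basis, at B3LYP-D3(BJ)/def2-SVP. The saddle point carries a C2-C6 bond order of 0.44 at the transition state and a C5-B8 bond order of 0.54. On average the two forming and breaking bonds stand at 41% of their change in bond order, and the transition state is central. Do the two bonds keep company along the whole path? Along the path C2-C6 and C5-B8 change together, and the path runs in one stage, with a synchronicity of 0.92 at the transition state.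

What of B8-N9, drawn single on both sides? The computed structure has a B8-N9 bond order of 0.89 at the transition state. Does charge collect on the imine carbon as the new bond closes? The calculation places -0.05 e on C6 at the reactant end of the path and -0.10 e on C6 at the transition state.

That leaves the cost of the passage. Unless something else is named, an energy here is an electronic energy with zero-point energy at B3LYP-D3(BJ)/def2-TZVP on geometries from B3LYP-D3(BJ)/def2-SVP in the gas phase and a barrier is counted from the minimum at the reactant end of the path. The calculation gives a barrier of 12.4 kcal/mol at B3LYP-D3(BJ)/def2-TZVP//B3LYP-D3(BJ)/def2-SVP in the gas phase, in electronic energy with zero-point energy, above the minimum at the reactant end of the path. And where does the step end? Computed from end to end, the step has a -22.7 kcal/mol reaction energy at B3LYP-D3(BJ)/def2-TZVP//B3LYP-D3(BJ)/def2-SVP in the gas phase, in electronic energy with zero-point energy, between the minima at the two ends of the path.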